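Look at the groups on the reacting atoms, as the reaction draws them: `FC(F)(F)[C:5](CCCC/[CH:1]=[CH:9]/[CH:3]=[CH2:2])=[CH2:8]>>FC(F)(F)[C@:5]12CCCC[C@H:1]1[CH:9]=[CH:3][CH2:2][CH2:8]2`. As drawn, from left to right, this step is an intramolecular Diels-Alder reaction.

What sits on C5? You find a trifluoromethyl group, a chain of four methylene groups, and a double bond to C8. C8 is a methylene end, with two hydrogens and no other group.

And what waits at the far end of the chain? The chain ends at C1, which bears one hydrogen and a double bond to C9. C9 bears one hydrogen and is joined by a single bond to C3. C3 bears one hydrogen and a double bond to C2, and C2 is a second methylene end. So you have four carbons in a row, C1, C9, C3 and C2, with a double bond at each end of the row: that is the diene. The diene and the double bond between C5 and C8 belong to one molecule, linked by the chain.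

Which bonds change? Two bonds form. C2-C8 forms between the two methylene ends, and C1-C5 forms between the two carbons that hold the chain. C8-C5 drops to a single bond. C9-C1 drops to a single bond, and so does C2-C3. C3-C9, the single bond in the middle of the diene, rises to a double bond.

What is new in the product? There is a six-membered ring of C1, C9, C3, C2, C8 and C5, with its one double bond at C3-C9. The chain of four methylene groups, with C1 and C5, makes another six-membered ring, and the two rings share C1-C5. C5 now bears the trifluoromethyl group, the chain, C1 and C8, and C1 bears its hydrogen, the chain, C5 and C9.

In this class one molecule passes through the saddle point; level, geometries and harmonic frequencies: B3LYP-D3(BJ)/def2-SVP; an ideal gas, 298.15 K, 1 atm; barriers count from the reactant at its lowest located minimum. The Gibbs free energy of activation is the electronic barrier plus the changes in zero-point energy and thermal enthalpy, plus the entropy term, which is minus the temperature times the change in entropy. 23.9 kcal/mol in electronic energy, 30.2 kcal/mol in free energy: a correction of +6.3 kcal/mol. By itself the entropy term is +6.6 kcal/mol: on one molecule's way to the saddle point, translation and nearly all rotation stay as they were. In the 338 reactions counted for this class the median correction is +4.1 kcal/mol, four in five from +2.8 kcal/mol to +5.1 kcal/mol; here it lies over that range. For a further reaction of the class: its electronic barrier plus 4.1 kcal/mol, margin 1.3 kcal/mol: enough in at least four of five counted reactions. 23.9 kcal/mol plus 4.1 kcal/mol makes 28.0 kcal/mol; computed: 30.2 kcal/mol; the gap, 2.2 kcal/mol, lies outside the margin.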